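The bonds to be made and broken can be read from this drawing: `O=c1o[cH:2][cH:3][cH:9][cH:5]1.C/[CH:7]=[CH:4]/Br>>C[C@@H:7]1[C@@H:5]2C(=O)O[C@@H:2]([CH:3]=[CH:9]2)[C@H:4]1Br`. As drawn, from left to right, this step is a Diels-Alder reaction of a 2-pyrone with an alkene. Two bonds form, C5-C7 and C2-C4, and no bond breaks outright. On the left, `O=c1[cH:5][cH:9][cH:3][cH:2]o1` is a six-membered ring of five carbons and one oxygen, with a carbonyl group as part of the ring. C2 is the ring carbon bonded to the ring oxygen, and C5 is the ring carbon bonded to the carbonyl carbon. The partner, `C/[CH:7]=[CH:4]/Br`, is a three-carbon alkene: C7 carries the methyl group and one hydrogen, and C4 carries the bromine and one hydrogen. C7-C4 drops to a single bond. In the ring, C3-C2 and C5-C9 each drop to a single bond, and C9-C3 rises to a double bond. On the right, `C[C@H:7]1[C@H:4](Br)[C@@H:2]2[CH:3]=[CH:9][C@H:5]1C(=O)O2` is a bicyclic lactone with C2 and C5 as bridgeheads. Three bridges of two atoms each join them: the ring oxygen with the carbonyl carbon, C3 with C9, and C4 with C7. The bromine on C4 stands next to C2, and the methyl group on C7 stands next to C5. C2, C4, C5 and C7 each carry a drawn configuration. The energies are electronic, in the gas phase; by reaction energy is meant the difference between the separate, relaxed molecules of the two sides; one set of geometries, optimised at B3LYP-D3(BJ)/def2-SVP, serves both levels. From M06-2X/def2-TZVP to ωB97M-V/def2-TZVP this step's reaction energy goes from -27.7 kcal/mol to -31.6 kcal/mol: the reaction energy shifts by -3.9 kcal/mol. For this class (317 counted steps), the median shift is -4.1 kcal/mol and eight of ten fall between -4.7 kcal/mol and -3.5 kcal/mol; this step, one of those counted, lies inside that span. Given a further step of the class, take 4.1 kcal/mol off its reaction energy at M06-2X/def2-TZVP to estimate the one at ωB97M-V/def2-TZVP, give or take 0.6 kcal/mol, that span's farthest reach from its median; it is the shift's spread that the margin measures: how near either level comes to the true value is another matter. Worked on this step, -27.7 kcal/mol less 4.1 kcal/mol makes -31.8 kcal/mol, where ωB97M-V/def2-TZVP gives -31.6 kcal/mol; the two values lie 0.2 kcal/mol apart, inside the margin.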